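Groups on the reacting atoms, read off the drawn reaction: `CO[C@@H:6]1[C:1](=O)[CH:7]=[C:2]1c1cccnc1>>CO/[CH:6]=[C:2](\c1cccnc1)[CH:7]=[C:1]=O`. C6 carries a methoxy group and one hydrogen, and it is a drawn stereocentre. C1 is the carbonyl carbon, directly bonded to C6. C2 carries the pyridyl group, joined through a ring carbon that is separated from the pyridine nitrogen by one further ring carbon. C7 carries a single hydrogen.

The reactant is a cyclobutenone: a four-membered carbon ring with a ketone and one ring double bond. Note for later: C7 and C2 share that double bond, and C6 is the one ring carbon with four single bonds.

Now the product side. The ring is gone, and an open chain runs from C6 through C2 and C7 to C1. C1 ends as a ketene carbon, with double bonds to C7 and to its oxygen. C6 is now an alkene carbon bearing the methoxy group and its hydrogen, and the drawn stereocentre is gone. Across C2-C6 the product is drawn with the methoxy and pyridyl groups cis.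

Bookkeeping: no atom enters or leaves, and reactant and product are isomers. The oxygen stays on C1, the methoxy group stays on C6 and the pyridyl group stays on C2. Two curved arrows cover the whole change: one takes the electron pair of C1-C6 into C2-C6, and the other takes the pair of C7-C2 into C1-C7. No hydrogen moves.

How high is the saddle point between these two structures?

No structure was relaxed in a solvent: each number there rests on single points at the gas-phase geometries and is set against the gas phase; energies are electronic, at B3LYP-D3(BJ)/def2-SVP, the barrier counted from the minimum at the reactant end of the path; 0.5 kcal/mol or less counts as about the same. In the calculation, the ring opening has a barrier of 21.7 kcal/mol in the gas phase. For acetonitrile, the conductor-like model raises the barrier by 0.8 kcal/mol; SMD raises it by 1.1 kcal/mol. For toluene, the conductor-like model raises the barrier by 0.5 kcal/mol; SMD raises it by 0.8 kcal/mol: the first counts as about the same as in the gas phase. Between the two solvents in the conductor-like model the barrier differs by 0.3 kcal/mol, which counts as about the same. By charge is meant the IAO charge. The labelled atoms are the ring carbons C1, C2, C6 and C7 as drawn in the reactant: C1-C6 breaks, C1-C7 and C2-C6 rise to double bonds, and C7-C2 drops to a single bond. The labelled atoms bear about as much charge, whatever its sign, at the transition state as at the reactant end of the path. In every 100 steps computed alike whose labelled atoms bear about as much charge, signs aside, at the transition state, acetonitrile in the conductor-like model lowers the barrier in 51, raises it in 16 and leaves it about the same in 33: this step belongs to the 16 with the higher barrier; in SMD acetonitrile raises this step's barrier.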